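`Br[C:6]#[N+:3][O-:8].C[Si](C)(C)[C:1](C)=[CH2:4]`

What happens along the path when this nitrile oxide meets this alkene?

Good question. Take it slowly and read the drawing with me. Let us begin with the ring of five atoms in which the bonds change: C6, N3, O8, C4 and C1. Here is the reaction as drawn: `Br[C:6]#[N+:3][O-:8].C[Si](C)(C)[C:1](C)=[CH2:4]>>C[Si](C)(C)[C@:1]1(C)[C:6](Br)=[N:3][O:8][CH2:4]1`. As drawn, from left to right, this step is a 1,3-dipolar cycloaddition of a nitrile oxide to an alkene.

Now go through the left side atom by atom. In the nitrile oxide, C6 carries the bromine and is triply bonded to N3, and N3 is joined to O8. In the alkene, C1 and C4 share the double bond. C1 carries a methyl group and the trimethylsilyl group, and C4 is a methylene end.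

Then look at the right side. C6 is now bonded to C1, and O8 is bonded to C4. Walk round the new ring: from C1 to C6, from C6 to N3, from N3 to O8, from O8 to C4, and from C4 back to C1. So two bonds form, C6-C1 and O8-C4. C1-C4 drops to a single bond. C6-N3, a triple bond on the left, stands as a double bond on the right. The bromine stays on C6, and the methyl and trimethylsilyl groups stay on C1.

Three things remain open: the place of the transition state, how far the bond changes have come there, and the height of the barrier. We need two conventions to follow the path. Unless something else is named, an energy here is an electronic energy at B3LYP-D3(BJ)/def2-SVP in the gas phase and a barrier is counted from the complex of the two partners. Further, charges are IAO charges and bond orders are Wiberg bond orders in the IAO basis.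

Where on the path does the transition state lie? The transition state lies at 29% of the stretch of the path in which the bonds change.

How long are C6-C1 and O8-C4 there, and what is the energy? 29% into the stretch of the path in which the bonds change, the electronic energy at B3LYP-D3(BJ)/def2-SVP in the gas phase stands at 12.2 kcal/mol above the complex of the two partners; C6-C1 is 2.34 Å long (bond order 0.23), O8-C4 is 2.35 Å long (0.21).

How far have the bond changes come at the transition state? Judged by how far the bond changes have come at the transition state, 23% on average (under 40% early, over 60% late), the transition state is early; the per cent of the stretch says where it lies on the way, which is another measure.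

And how high is the barrier? The calculation gives a barrier of 12.2 kcal/mol above the complex of the two partners, in electronic energy at B3LYP-D3(BJ)/def2-SVP in the gas phase. Beside it stands a barrier of 15.4 kcal/mol above the complex of the two partners, in electronic energy at ωB97M-V/def2-TZVP//B3LYP-D3(BJ)/def2-SVP in the gas phase.

The path runs in one stage.

The next place to look is again at C6-C1 and O8-C4. 74% into the stretch of the path in which the bonds change, the electronic energy at B3LYP-D3(BJ)/def2-SVP in the gas phase stands at 10.7 kcal/mol below the complex of the two partners; C6-C1 is 1.80 Å long (bond order 0.79), O8-C4 is 1.88 Å long (0.69). The point at 74% of that stretch is not the path's end: its energy stands 34.2 kcal/mol above the minimum at the product end of the path. For the whole step, the computed value is a reaction energy of -44.9 kcal/mol between the minima at the two ends of the path, in electronic energy at B3LYP-D3(BJ)/def2-SVP in the gas phase. B3LYP-D3(BJ)/def2-SVP puts this step's reaction energy too high: on the same geometries ωB97M-V/def2-TZVP gives -53.5 kcal/mol.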